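Which bonds change in `O=C[C:7]1=[CH:9][CH2:3][S:5](=O)(=O)[CH2:2][CH:4]=[CH:6]1>>O=C/[C:7]([CH:9]=[CH2:3])=[CH:6]/[CH:4]=[CH2:2].O=[S:5]=O`, how high is the barrier, and what allowance does that leave for a next step of its class? In `O=C[C:7]1=[CH:9][CH2:3][S:5](=O)(=O)[CH2:2][CH:4]=[CH:6]1` S5 is a sulfonyl sulfur, bearing two oxygens and flanked by the methylene carbons C2 and C3. C3 is bound to C9, which is double-bonded to C7, and C2 is bound to C4, which is double-bonded to C6. C7 carries the formyl group and is singly bonded to C6, and the ring has seven members. As drawn, from left to right, this step is a cheletropic loss of sulfur dioxide from a 2,7-dihydrothiepine 1,1-dioxide to a hexa-1,3,5-triene whose middle double bond is cis along the chain. The two bonds C3-S5 and C2-S5 break, and S5 leaves with its two oxygens as sulfur dioxide, `O=S=O`. In `[CH2:2]=[CH:4]/[CH:6]=[C:7](\[CH:9]=[CH2:3])C=O` C3 and C2 are terminal methylene carbons: C3-C9 rises to a double bond, and C4-C2 rises to a double bond. C7-C6 rises to a double bond, while C9-C7 and C6-C4 each drop to a single bond. The formyl group now stands on C7, a carbon of the middle double bond. On geometries from B3LYP-D3(BJ)/def2-SVP throughout: electronic energies in the gas phase, with barriers from the reactant at its lowest located minimum. Between B3LYP-D3(BJ)/def2-SVP and ωB97M-V/def2-TZVP this step's barrier moves by +17.2 kcal/mol: from 20.7 kcal/mol to 37.9 kcal/mol. Computed alike, 137 steps of its class show a median move of +16.9 kcal/mol; eight of ten of those steps lie between +16.2 kcal/mol and +17.3 kcal/mol: this step lies inside that span. The class's median added to the barrier at B3LYP-D3(BJ)/def2-SVP estimates the barrier at ωB97M-V/def2-TZVP for a next step computed alike, 0.7 kcal/mol being the allowance: it held in eight of ten or more of these steps. With no median added, this step's two barriers, 20.7 kcal/mol and 37.9 kcal/mol, are 17.2 kcal/mol apart; the sum with the median is 37.6 kcal/mol, 0.3 kcal/mol the distance left: within the allowance. This step is one of the 137 steps counted.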